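`CO[c:2]1o[cH:4][cH:6][cH:7]1.C1CC1[CH:3]=[O:8]>>CO[C@:2]12O[C@H:4]([CH:6]=[CH:7]1)[C@H:3](C1CC1)[O:8]2`

`CS[c:2]1o[cH:4][cH:6][cH:7]1.C1CC1[CH:3]=[O:8]>>CS[C@:2]12O[C@H:4]([CH:6]=[CH:7]1)[C@H:3](C1CC1)[O:8]2`

As drawn, from left to right, either reaction is a hetero-Diels-Alder reaction of a diene with a heterodienophile.

The methoxy member and the methylthio member share one heterodienophile, an aldehyde whose carbonyl carbon C3 carries a cyclopropyl ring and is double-bonded to O8. They also share the skeleton of the diene, a furan ring in which the ring oxygen links C2 and C4, while C6 and C7 complete the ring. In both reactions, two bonds form, C4-C3 and C2-O8, and no bond breaks as drawn. Within the furan ring, C4-C6 drops to a single bond, C7-C2 drops to a single bond, and C6-C7 rises to a double bond. In the aldehyde, C3-O8 drops to a single bond. The one group that is changed sits on C2: a methoxy group in the methoxy member and a methylthio group in the methylthio member. It is attached directly to a reacting atom, one end of the new bond C2-O8. Each product is a bridged bicycle with C2 and C4 as its bridgeheads, linked by the ring oxygen, by the two carbons C6 and C7, and by the pair C3 and O8. The group from the furan stays on C2, and the cyclopropyl ring stays on C3.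

The geometries come from the gas phase for both media; at 1.0 kcal/mol or less a gap counts as too close to call; both members' barriers are counted from the separated molecules; the barriers are told in electronic energy, all of them at B3LYP-D3(BJ)/def2-SVP.

In the gas phase, the methoxy member has a barrier of 16.8 kcal/mol and the methylthio member one of 22.4 kcal/mol; the methoxy member's is the lower by 5.6 kcal/mol.

The methoxy member comes to a barrier of 17.3 kcal/mol in a conductor-like polarizable continuum model of toluene, the methylthio member to one of 22.5 kcal/mol; the gap is 5.2 kcal/mol, and the lower barrier is the methoxy member's.

Between the gas phase and the conductor-like model of toluene the two barriers move by +0.5 kcal/mol (the methoxy member) and +0.1 kcal/mol (the methylthio member); the gap between the two, counted as the methylthio member's barrier less the methoxy member's, changes from +5.6 kcal/mol to +5.2 kcal/mol, by 0.4 kcal/mol.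

Across 507 counted pairs of 515 reactions in this class, 0.5 kcal/mol is the median size of a barrier's move and 0.3 kcal/mol that of a gap's; eight of ten gaps move by 0.7 kcal/mol or less; the order that is called in the gas phase, in 355 pairs, stands in the conductor-like model of toluene in 337, is turned round in none and is too close to call in 18; the count holds this pair too.

If a further pair of this class is in question, the gap in the gas phase carries over to the conductor-like model of toluene as it is, within 0.7 kcal/mol in eight cases of ten; a single barrier moves further, though by less than twice as much: 0.5 kcal/mol in the median against 0.3 kcal/mol; these numbers are on the change of medium alone, not on how true the continuum model is.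

This pair's own move of the gap, 0.4 kcal/mol, lies within the 0.7 kcal/mol of eight in ten; and the order stands: the lower barrier is the methoxy member's in the gas phase and in the conductor-like model of toluene.

How often such an estimate holds was counted on some computed cases of the class; for further cases it may hold less often.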